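Study notes, lactone step. Start with the drawing: in `C[C:2]1(C)[C:4](=O)[O:6][C@H:9]1c1ccccc1F`, C2 carries two methyl groups and C9 carries one hydrogen and an ortho-fluorophenyl group. The fluorine stands on the aryl ring carbon next to the one bonded to C9. C4 is the carbonyl carbon, and O6 is the ring oxygen bonded to it. C9 is drawn as a stereocentre.

The whole step as drawn: `C[C:2]1(C)[C:4](=O)[O:6][C@H:9]1c1ccccc1F>>C[C:2](C)=[C:4]=O.Fc1ccccc1[CH:9]=[O:6]`.

The step drawn here, read from left to right, is a [2+2] cycloreversion of a beta-lactone to a ketene and a carbonyl compound.

The left side is one molecule, a four-membered ring. The right side has two: `C[C:2](C)=[C:4]=O`, which is dimethylketene, and `Fc1ccccc1[CH:9]=[O:6]`, which is ortho-fluorobenzaldehyde. Two bonds break: C2-C9, between the dimethyl carbon and the benzylic carbon, and O6-C4, the acyl bond of the ester. C2-C4 rises to a double bond, the carbon-carbon double bond of the ketene. C9-O6 rises to a double bond, the aldehyde carbonyl. Those two double bonds are what is new on the product side; no two atoms that were unbonded in the ring end up bonded. C4 ends as the middle carbon of the ketene, double-bonded to C2 and to its oxygen. C9 ends as the aldehyde carbon, and the drawn stereocentre is gone.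

Throughout this class one molecule becomes two; the geometries, the harmonic frequencies and the energies all come from one level, B3LYP-D3(BJ)/def2-SVP in the gas phase; the two reaction energies told here are taken between the separate, relaxed molecules of the two sides, as the product side's energy less the reactant side's; each species counts as an ideal gas at 1 atm, 298.15 K.

This step's reaction energy is 33.8 kcal/mol in electronic energy and 16.4 kcal/mol in free energy: a correction of -17.4 kcal/mol.

One molecule ends as two, so vibration has turned into free motion: the entropy term alone comes to -14.4 kcal/mol; beside the entropy term stands -3.0 kcal/mol of zero-point energy and thermal enthalpy.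

Class aside, over 8,144 computed steps in which one molecule becomes two, none larger than 24 non-hydrogen atoms, the correction has a median of -15.1 kcal/mol, and four in five lie between -17.1 kcal/mol and -13.3 kcal/mol; so a step of no known class is estimated by its electronic reaction energy less 15.1 kcal/mol, with 2.0 kcal/mol as the margin. That margin comes from the steps counted, most of which lose a small molecule, and does not hold for every class: many steps that split a molecule take off about 18 kcal/mol.

For the 167 steps counted in this class alone the correction has a median of -17.5 kcal/mol and spans -18.4 kcal/mol to -16.9 kcal/mol in four cases of five; this step's own correction lies inside that range.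

With the class known, take 17.5 kcal/mol off a further step's electronic reaction energy to get the one in free energy, with a margin of 0.9 kcal/mol, that range's farthest reach from its median; a margin here is on the correction alone, not on the reaction energy's own accuracy.

The coarser rule, worked on this step, gives 18.7 kcal/mol where the calculation has 16.4 kcal/mol: 2.3 kcal/mol apart, outside the coarser rule's margin of 2.0 kcal/mol.

Worked with the class's median, 33.8 kcal/mol less 17.5 kcal/mol comes to 16.3 kcal/mol, 0.1 kcal/mol from the computed 16.4 kcal/mol, inside the class's margin of 0.9 kcal/mol; the nearer estimate is the class's.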